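Which bonds change in the step drawn here, and how far does its computed barrier depend on the method of calculation? In `[F:2][C:5][F:8].CC(C)C(C)(C)[C:9]#[CH:3]>>CC(C)C(C)(C)[C:9]1=[CH:3][C@@:5]1([F:2])[F:8]`, the reacting carbon C5 carries two fluorine atoms, F2 and F8, and no other substituent, while the alkyne has a hydrogen on its terminal carbon C3 and, on its inner carbon C9, a quaternary carbon that bears two methyl groups and an isopropyl group. The step drawn here, read from left to right, is an addition of a singlet carbene to an alkyne (a cyclopropene forms). The carbene is difluorocarbene, a neutral divalent carbon. The alkyne is terminal, with C3 and C9 joined by a triple bond. C5 is the one atom of the carbene that bonds to the alkyne, and it bonds to both alkyne carbons: C5-C3 forms and C5-C9 forms, two new bonds in the same step. C3-C9, triple in the alkyne, is a double bond in the product. New in the product is a three-membered ring of C3, C5 and C9, in which C5 is a saturated ring carbon bearing both fluorines. The geometries come from B3LYP-D3(BJ)/def2-SVP; the barriers, electronic energies in the gas phase, count from the separated molecules. This step's barrier is 10.4 kcal/mol at M06-2X/def2-TZVP and 12.3 kcal/mol at ωB97M-V/def2-TZVP: it moves by +1.9 kcal/mol. That move has a median of +1.6 kcal/mol in its class (82 steps computed alike) and runs from +1.0 kcal/mol to +1.9 kcal/mol in eight of ten: this step lies at the upper edge of that span. Take the barrier at M06-2X/def2-TZVP of a next step computed alike and add the median of its class; the barrier at ωB97M-V/def2-TZVP should lie within 0.6 kcal/mol of that: it held in eight of ten or more of these steps. Taken as it is, this step's barrier at M06-2X/def2-TZVP misses the one at ωB97M-V/def2-TZVP by 1.9 kcal/mol; with the median added the sum reads 12.0 kcal/mol and misses by 0.3 kcal/mol: within the allowance. The 82 steps counted include this step.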